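`CC[N-:4]/[N+:9](C)=[N:8]/C.Cl[C:6]#[CH:5]>>CC[N:4]1[N:9](C)[N:8](C)[CH:5]=[C:6]1Cl`

`CC[N-:4]/[N+:9](C)=[N:8]/C.C[C:6]#[CH:5]>>CC[N:4]1[N:9](C)[N:8](C)[CH:5]=[C:6]1C`

Taken from left to right as drawn, the one reaction is a 1,3-dipolar cycloaddition of an azimine to an alkyne and so is the other.

Both the chloro member and the methyl member start from the same azimine, a chain of three nitrogen atoms: N4, which carries an ethyl group and the formal negative charge; N9 in the centre, which carries a methyl group and the formal positive charge; and N8, which carries a methyl group and is drawn double-bonded to N9. Beside it on the left-hand side stands a terminal alkyne, with C5 carrying hydrogen and C6 carrying the group that varies. On the right-hand side of each reaction stands one neutral molecule, a ring of five atoms in the sequence N4, N9, N8, C5, C6. Two bonds are new there, N8-C5 and N4-C6, and they close the ring. No bond of the left-hand side is gone outright, but N8-N9 drops to a single bond and C5-C6 drops to a double bond. The one group that is changed sits directly on C6, an atom whose bonds change, on both sides of the reaction: a chlorine atom in the chloro member, a methyl group in the methyl member. On the right-hand side, C6 is a ring carbon joined to N4 and C5.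

What is compared throughout is the electronic reaction energy in the gas phase; lower means more negative or less positive, and a lower member is named only where the two differ by more than 1.0 kcal/mol; both reaction energies are defined alike: the difference between the separate, relaxed molecules of the two sides, with the left-hand side subtracted; structures are not part of the comparison: reactants and products are those optimised at B3LYP-D3(BJ)/def2-SVP for both levels.

At B3LYP-D3(BJ)/def2-SVP, -60.5 kcal/mol is computed as the reaction energy of the chloro member, -53.5 kcal/mol as that of the methyl member, so that the chloro member lies 7.0 kcal/mol lower.

Taken at B3LYP-D3(BJ)/def2-TZVP, the reaction energy is -52.6 kcal/mol in the chloro member's case and -45.5 kcal/mol in the methyl member's; the difference comes to 7.1 kcal/mol, and the lower value belongs to the chloro member.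

On paper, the methyl member's reaction forwards and the chloro member's backwards add up to an exchange, whose energy is the methyl member's reaction energy less the chloro member's.

Putting B3LYP-D3(BJ)/def2-TZVP in place of B3LYP-D3(BJ)/def2-SVP shifts the chloro member's reaction energy by +7.9 kcal/mol and the methyl member's by +8.0 kcal/mol; that takes the difference from +7.0 kcal/mol to +7.1 kcal/mol: a change of 0.1 kcal/mol.

From 377 reactions of this class 570 pairs were formed and counted: the median shift of a reaction energy is 9.5 kcal/mol in size, the median change of a difference 1.1 kcal/mol; eight in ten differences change by 1.8 kcal/mol or less; a lower member is named at B3LYP-D3(BJ)/def2-SVP in 447 pairs; at B3LYP-D3(BJ)/def2-TZVP that member stays lower in 411, gives way in none, and the call is too close in 36; that count includes this pair.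

For a pair of the class that was not counted, estimate the difference at B3LYP-D3(BJ)/def2-TZVP by the one at B3LYP-D3(BJ)/def2-SVP; eight times out of ten the two lie within 1.8 kcal/mol; of the 447 ranked pairs the ranking survives in 411; one reaction energy alone shifts by 9.5 kcal/mol in the median, at least double the 1.1 kcal/mol of a difference; whether either level is right in itself, these counts do not say.

In this pair the difference changes by 0.1 kcal/mol, within the rule's 1.8 kcal/mol; the chloro member stays the lower member, at B3LYP-D3(BJ)/def2-SVP and at B3LYP-D3(BJ)/def2-TZVP.

How often such an estimate holds was counted on some computed cases of the class; for further cases it may hold less often.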